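In `CN[C@@H:6](C)[C:2]#[N:5]>>CN[C@@H:6](C)[N+:5]#[C-:2]`, the reacting carbon C6 carries a cyano group, a methyl group, a methylamino group and one hydrogen. The steps classed with this one are steps that start from one molecule, taken from two public data sets and computed anew; they share one pattern of bonds with it: a carbon-nitrogen bond forms and a carbon-carbon bond breaks. For the class it counts which bonds change and which of them share an atom, nothing else in the molecule; no member has more than 10 non-hydrogen atoms. The reactant is an open-chain amino nitrile with no formal charge on any atom. C6 is a saturated carbon, and its nitrogen neighbour is a secondary amine nitrogen that bears a methyl group and one hydrogen. The cyano group is attached to C6 through C2, whose other neighbour is N5, joined to it by a triple bond. N5 is the terminal atom of that chain and is separated from C6 by C2. Three atoms react: C6, C2 and N5. C6-C2 breaks and C6-N5 forms, and the two bonds share C6. C6 exchanges its neighbour C2 for N5, the other end of the same two-atom unit. The product is an isomer of the reactant, an isocyanide: N5 is now the inner atom, bonded to C6 and C2 and bearing a formal positive charge, and C2 is the terminal atom, with N5 as its sole neighbour and a formal negative charge. One level throughout, B3LYP-D3(BJ)/def2-SVP, gas phase, geometries and harmonic frequencies included; in this class one molecule passes through the saddle point; each barrier is taken from the minimum at the reactant end of the path. The energy that vibrations keep at absolute zero, the zero-point energy, differs between starting point and saddle point: that difference is added to the electronic barrier. This step's barrier goes from 45.0 kcal/mol in electronic energy to 43.1 kcal/mol with zero-point energy: by -1.9 kcal/mol. 250 steps of the class are counted: their median correction is -2.1 kcal/mol, and four of five run from -3.1 kcal/mol to -1.7 kcal/mol; this step's correction lies inside that range. Taking 2.1 kcal/mol off the electronic barrier of each of these steps gave the one with zero-point energy to within 1.0 kcal/mol in at least four cases in five: the margin to keep. On this step the rule predicts 42.9 kcal/mol, the calculation finds 43.1 kcal/mol, 0.2 kcal/mol away, inside the margin.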